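The step `C=[N:7][C:5](C)(O)[O:6][CH3:2]>>C[C:5](O)=[O:6].C=[N:7][CH3:2]` starts from one molecule, `C=[N:7][C:5](C)(O)[O:6][CH3:2]`, in which C5 bears a methyl group, a hydroxyl group, the methoxy oxygen O6 and the imine nitrogen N7. This step is classed by the bonds that change in it: a carbon-nitrogen bond forms, a carbon-nitrogen bond breaks, a carbon-oxygen bond breaks and a carbon-oxygen single bond becomes a double bond; the other members are steps that start from one molecule, taken from two public data sets and computed anew, that share this pattern. Membership goes by the changing bonds and by which of them share an atom, not by what else the molecule bears; the largest member has 10 non-hydrogen atoms.

N7 has two neighbours as drawn: C5 through a single bond and a methylene carbon through a double bond. It bears no hydrogen. O6 links C5 to the methyl carbon C2, which bears three hydrogens. No atom of the reactant carries a formal charge. C2 is the carbon that changes partner: C2-O6 breaks and C2-N7 forms in the same step. At C5, the C5-N7 bond breaks and C5-O6 rises to a double bond. At the saddle point C2, O6, C5 and N7 form a ring of four atoms, and each of the four changing bonds is one side of it. The products are two separate molecules, acetic acid `C[C:5](=[O:6])O` and the imine `C=[N:7][CH3:2]`. New in the acid is the carbonyl group: C5 now bears a double bond to O6, a hydroxyl group and a methyl group. New in the imine is the single bond from N7 to C2, and N7 now bears a methyl group and a methylene end.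

The two barriers told here count from the minimum at the reactant end of the path; in this class one molecule passes through the saddle point; all at B3LYP-D3(BJ)/def2-SVP in the gas phase, the geometries and harmonic frequencies too. Zero-point energy is what a molecule's vibrations keep at absolute zero; a barrier takes in its change from starting point to saddle point. The electronic barrier of this step, 66.0 kcal/mol, becomes 63.7 kcal/mol with zero-point energy: the correction amounts to -2.3 kcal/mol. In the 123 steps counted for this class the median correction is -1.9 kcal/mol, four in five from -2.9 kcal/mol to -1.2 kcal/mol; this step's correction lies inside that range. To estimate a further step of this class, take 1.9 kcal/mol off its electronic barrier and expect to be within 1.0 kcal/mol, as for at least four in five counted steps. The rule's answer for this step is 64.1 kcal/mol, the calculated barrier 63.7 kcal/mol; they part by 0.4 kcal/mol: inside the margin.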